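Which bonds have to be made and broken in `N#Cc1cccc([CH2:3]/[CH:5]=[CH:9]\[CH:7]=[CH2:2])c1>>N#Cc1cccc(/[CH:3]=[CH:5]/[CH:9]=[CH:7]\[CH3:2])c1`? H3-C2 has to form and H3-C3 has to break. As drawn, from left to right, this step is a [1,5]-sigmatropic hydrogen shift.

Start with what you have on the left. The reactant is a benzene ring with two substituents: a cyano group and, in the meta position to it, an open chain of five carbons. Read that chain from the ring outward and you meet C3, C5, C9, C7 and C2. What does C3 carry? It is a methylene carbon, bonded to the ring, to C5, to H3 and to one further hydrogen. C5 and C9 share a double bond, drawn cis, with C3 and C7 on the same side of it. C9 is joined to C7 by a single bond, and C7 is double-bonded to C2, a methylene end with two hydrogens. So you are looking at a conjugated diene running from C5 to C2, with a saturated carbon at one end of it. C5, C9, C7 and C2 bear hydrogens and chain carbons alone. The cyano group stands on the ring, two ring bonds away from the carbon that holds C3.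

What happens to the rest of the chain? C3-C5 rises to a double bond, and so does C9-C7. C5-C9 drops to a single bond, and so does C7-C2. What is new on the right? C2 is now a methyl group holding the former H3. C3 bears the ring and one hydrogen in a trans double bond to C5, and C9 and C7 share a cis double bond.

Geometries from B3LYP-D3(BJ)/def2-SVP; on them electronic energies in the gas phase, barriers from the reactant at its lowest located minimum. +0.5 kcal/mol: by so much this step's barrier moves from M06-2X/def2-TZVP, 35.0 kcal/mol, to ωB97M-V/def2-TZVP, 35.5 kcal/mol. Among the 502 steps of its class computed alike the median move is +0.2 kcal/mol; between -0.4 kcal/mol and +1.0 kcal/mol lie eight of ten: this step lies inside that span. The class's median move, +0.2 kcal/mol, is small: what counts on a next step of this class computed alike is the allowance: the barrier at M06-2X/def2-TZVP with the median added came within 0.8 kcal/mol of the barrier at ωB97M-V/def2-TZVP in eight of ten or more of these steps. For this step too the sum came within the allowance: 35.2 kcal/mol, 0.3 kcal/mol from its barrier at ωB97M-V/def2-TZVP.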